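The bonds to be made and broken can be read from `FC(F)(F)[C:1]#[N+:9][N-:6][CH:3]=[CH2:7]>>FC(F)(F)[C:1]1=[N:9][N:6]=[CH:3][CH2:7]1`. C1-C7 forms, and it is the one new link between atoms that stand apart on the left. No bond is drawn as breaking outright. The rest is a relocation of multiple bonds along the chain: N6-C3 rises to a double bond, C3-C7 drops to a single bond, and C1-N9 goes from the triple bond drawn on the left to the double bond drawn on the right. The link between N6 and N9 is drawn single on both sides. The left side carries formal charges, plus on N9 and minus on N6, and the right side carries none. The trifluoromethyl group sits on C1 on both sides, and C7 is the methylene end of the vinyl group. The product has a five-membered ring. Its members are C1, N9, N6, C3 and C7.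

The step drawn here, read from left to right, is a 1,5-electrocyclisation of an N-vinyl nitrile imine.

Two questions stand open. How high is the climb to the saddle point that closes this ring? And how far does that figure depend on the kind of energy quoted and on the level used to obtain it?

Here, energies are given in electronic energy at ωB97M-V/def2-TZVP//B3LYP-D3(BJ)/def2-SVP in the gas phase, unless something else is named, and a barrier is counted from the minimum at the reactant end of the path. For this step the calculation arrives at a 14.3 kcal/mol barrier in electronic energy above the minimum at the reactant end of the path at ωB97M-V/def2-TZVP//B3LYP-D3(BJ)/def2-SVP in the gas phase.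

The same saddle point can be quoted in other kinds of energy, one correction at a time. The first correction brings a 13.5 kcal/mol barrier in electronic energy with zero-point energy above the minimum at the reactant end of the path at ωB97M-V/def2-TZVP//B3LYP-D3(BJ)/def2-SVP in the gas phase. The enthalpy of activation is the difference in enthalpy between the saddle point and the reactant minimum: the difference in electronic energy plus the zero-point and thermal corrections. This step has a 12.9 kcal/mol barrier in enthalpy above the minimum at the reactant end of the path at ωB97M-V/def2-TZVP//B3LYP-D3(BJ)/def2-SVP in the gas phase. On the level of the geometries, going from electronic energy to enthalpy at B3LYP-D3(BJ)/def2-SVP in the gas phase lowers the barrier, counted from the minimum at the reactant end of the path, by 1.4 kcal/mol. Passing on to free energy, the calculation reaches a 14.8 kcal/mol barrier in free energy (harmonic, 1 atm) above the minimum at the reactant end of the path at ωB97M-V/def2-TZVP//B3LYP-D3(BJ)/def2-SVP in the gas phase. The other standard state brings a 14.8 kcal/mol barrier in free energy (harmonic, 1 M) above the minimum at the reactant end of the path at ωB97M-V/def2-TZVP//B3LYP-D3(BJ)/def2-SVP in the gas phase. The treatment of the low modes then brings a 14.4 kcal/mol barrier in free energy (low modes after Grimme, 1 atm) above the minimum at the reactant end of the path at ωB97M-V/def2-TZVP//B3LYP-D3(BJ)/def2-SVP in the gas phase. With that treatment and the other standard state, the step has a 14.4 kcal/mol barrier in free energy (low modes after Grimme, 1 M) above the minimum at the reactant end of the path at ωB97M-V/def2-TZVP//B3LYP-D3(BJ)/def2-SVP in the gas phase.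

The second question returns to the electronic energy and keeps the structures in place. Side by side, on the geometries optimised at B3LYP-D3(BJ)/def2-SVP, the saddle point's and those of the minima on both sides, the barrier in electronic energy above the minimum at the reactant end of the path in the gas phase comes to 17.8 kcal/mol at B3LYP-D3(BJ)/def2-SVP, 17.2 kcal/mol at B3LYP-D3(BJ)/def2-TZVP, 16.0 kcal/mol at ωB97X-D/6-311+G(d,p), 17.5 kcal/mol at ωB97X-D/def2-SVP and 14.3 kcal/mol at ωB97M-V/def2-TZVP. Taking the level of the geometries as the reference, going from B3LYP-D3(BJ)/def2-SVP to B3LYP-D3(BJ)/def2-TZVP//B3LYP-D3(BJ)/def2-SVP, in electronic energy in the gas phase, moves the barrier, counted from the minimum at the reactant end of the path, by 0.6 kcal/mol, which counts as about the same. From the same reference, going from B3LYP-D3(BJ)/def2-SVP to ωB97X-D/def2-SVP//B3LYP-D3(BJ)/def2-SVP, in electronic energy in the gas phase, moves the barrier, counted from the minimum at the reactant end of the path, by 0.3 kcal/mol, which counts as about the same. In the remaining comparison, going from B3LYP-D3(BJ)/def2-SVP to ωB97X-D/6-311+G(d,p)//B3LYP-D3(BJ)/def2-SVP, in electronic energy in the gas phase, lowers the barrier, counted from the minimum at the reactant end of the path, by 1.8 kcal/mol.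

The path ends at the ring `FC(F)(F)C1=NN=CC1`. The step has a reaction energy in electronic energy between the minima at the two ends of the path at ωB97M-V/def2-TZVP//B3LYP-D3(BJ)/def2-SVP in the gas phase that comes to -53.2 kcal/mol. The calculation also shows a reaction energy in electronic energy between the minima at the two ends of the path at B3LYP-D3(BJ)/def2-SVP in the gas phase that comes to -41.0 kcal/mol.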